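In `O=[C:4](C/[CH:5]=[CH:8]\O)[NH2:7]` the carbonyl carbon C4 carries the amino nitrogen N7 and a methylene group, and that methylene group links C4 to the alkene carbon C5. C5 is double-bonded to C8, and C8 bears a hydroxyl group. The amide end and the enol end of the chain are thus separated by a single saturated carbon. The product `O=[C:4]1C[C@@H:5]1[C@H:8](O)[NH2:7]` keeps the carbonyl oxygen on C4 and the hydroxyl group on C8, yet the nitrogen now stands on C8. Reading one structure against the other gives the changes. C4-C5 forms, and with the methylene carbon it closes a three-membered ring that contains the carbonyl carbon. N7-C8 forms, while C4-N7 breaks, so the amino group passes from the carbonyl carbon to the hydroxyl-bearing carbon. C8-C5 drops to a single bond. C5 and C8 both become stereocentres. At the saddle point the reacting atoms C4, C5, C8 and N7 form a ring of four atoms.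

The saddle point and the minima on both sides of it were optimised at B3LYP-D3(BJ)/def2-SVP, and every further level enters as a single point on those geometries. Two questions remain open. How high is the barrier for exchanging an amide bond and an alkene for a small ring and an amino alcohol carbon? And by how much does that number differ among the levels applied to this one saddle point? For the energies a convention is needed: the level is B3LYP-D3(BJ)/def2-SVP in the gas phase and the energies are given in electronic energy, unless something else is named; a barrier is counted from the minimum at the reactant end of the path.

With the geometry's own level the climb amounts to a 72.4 kcal/mol barrier in electronic energy above the minimum at the reactant end of the path at B3LYP-D3(BJ)/def2-SVP in the gas phase. The single point with the same basis set yields a 73.1 kcal/mol barrier in electronic energy above the minimum at the reactant end of the path at B3LYP/def2-SVP//B3LYP-D3(BJ)/def2-SVP in the gas phase. Next comes a 72.9 kcal/mol barrier in electronic energy above the minimum at the reactant end of the path at M06-2X/def2-TZVP//B3LYP-D3(BJ)/def2-SVP in the gas phase. The remaining level returns a 71.9 kcal/mol barrier in electronic energy above the minimum at the reactant end of the path at ωB97M-V/def2-TZVP//B3LYP-D3(BJ)/def2-SVP in the gas phase.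

The reaction energies are taken in the same order of levels. Between the two minima the calculation finds a 42.8 kcal/mol reaction energy in electronic energy between the minima at the two ends of the path at B3LYP-D3(BJ)/def2-SVP in the gas phase. The second entry is a 42.4 kcal/mol reaction energy in electronic energy between the minima at the two ends of the path at B3LYP/def2-SVP//B3LYP-D3(BJ)/def2-SVP in the gas phase. It is accompanied by a 39.4 kcal/mol reaction energy in electronic energy between the minima at the two ends of the path at M06-2X/def2-TZVP//B3LYP-D3(BJ)/def2-SVP in the gas phase. The series closes with a 39.8 kcal/mol reaction energy in electronic energy between the minima at the two ends of the path at ωB97M-V/def2-TZVP//B3LYP-D3(BJ)/def2-SVP in the gas phase.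

The shifts of the barrier against the geometry's own level come next, level by level. Going from B3LYP-D3(BJ)/def2-SVP to B3LYP/def2-SVP//B3LYP-D3(BJ)/def2-SVP, in electronic energy in the gas phase, moves the barrier, counted from the minimum at the reactant end of the path, by 0.7 kcal/mol, which counts as about the same. Going from B3LYP-D3(BJ)/def2-SVP to M06-2X/def2-TZVP//B3LYP-D3(BJ)/def2-SVP, in electronic energy in the gas phase, moves the barrier, counted from the minimum at the reactant end of the path, by 0.4 kcal/mol, which counts as about the same. Going from B3LYP-D3(BJ)/def2-SVP to ωB97M-V/def2-TZVP//B3LYP-D3(BJ)/def2-SVP, in electronic energy in the gas phase, moves the barrier, counted from the minimum at the reactant end of the path, by 0.6 kcal/mol, which counts as about the same.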